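Here is what the forecaster saw, and what you see now: `[CH3:3][OH:8].Cc1cccc([C:5](C)=[O:4])c1>>[CH2:3]=[O:8].Cc1cccc([C@@H:5](C)[OH:4])c1`. The first thing the forecaster thought was that no acid, base or metal would be there to organise the ends of this transfer. Before we go on with that thought, read the drawing with me. As drawn, from left to right, this step is an uncatalysed transfer of two hydrogens from an alcohol to a carbonyl group. Partner A is `[CH3:3][OH:8]`, which bears C3, H3, O8 and H8, and partner B is `C[C:5](=[O:4])c1cccc(C)c1`, which bears O4 and C5. What changes? H3 leaves C3 and goes to C5, while H8 leaves O8 and goes to O4. H3-C3 and O8-H8 break, and H3-C5 and H8-O4 form. C3-O8 rises to a double bond, giving `C=O`, and C5-O4 drops to a single bond in `Cc1cccc([C@@H](C)O)c1`.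

What should a step like this cost? The forecaster reasoned that the barrier would have to pay for losing H3-C3 and O8-H8 at once. It reasoned that partner A would pay dearly to give up its two hydrogens. It expected the aryl ring of partner B to stabilise the carbonyl group by conjugation, and it expected the gain from the two hydrogens to fall short of that cost. The forecaster concluded that the step would cost energy overall. The forecaster thought that the transition state would therefore lie late and would look like the products. It also thought that the methyl group on the ring would push the barrier up slightly.

And the lengths? The forecaster reasoned that hydride transfers between carbons would run through long, loose contacts. It expected H3-C3 to be stretched beyond its normal length. Proton transfer between oxygens was thought to be tighter. The forecaster expected H8-O4 to be short already at a late saddle point. From all this the forecaster guessed one figure for the barrier and one for each of these two lengths.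

Now we turn to the calculation. The level is ωB97M-V/def2-TZVP//B3LYP-D3(BJ)/def2-SVP in the gas phase and the energies are given in electronic energy, unless something else is named; a barrier is counted from the complex of the two partners. How high is the barrier, then? Keeping the structures of the saddle point and of the minima on both sides as B3LYP-D3(BJ)/def2-SVP gave them, the barrier in electronic energy above the complex of the two partners in the gas phase is 37.5 kcal/mol at B3LYP-D3(BJ)/def2-SVP, 42.2 kcal/mol at B3LYP/6-31G(d), 40.2 kcal/mol at B3LYP-D3(BJ)/6-31G(d), 40.2 kcal/mol at M06-2X/6-311+G(d,p) and 41.2 kcal/mol at ωB97M-V/def2-TZVP. The blind forecast of 48.0 kcal/mol for the barrier in electronic energy above the complex of the two partners at ωB97M-V/def2-TZVP//B3LYP-D3(BJ)/def2-SVP in the gas phase was 6.8 kcal/mol too high. For the step as a whole, the calculation sets down a reaction energy of 9.4 kcal/mol in electronic energy between the minima at the two ends of the path at ωB97M-V/def2-TZVP//B3LYP-D3(BJ)/def2-SVP in the gas phase.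

Follow H3 into the saddle point. The optimised structure starts with H3-C3 measuring 1.11 Å at the reactant end of the path and then has H3-C3 measuring 1.33 Å at the transition state. The forecast of 1.40 Å for H3-C3 was 0.07 Å too long, which counts as a hit. On the C5 side you find H3-C5 measuring 1.36 Å, and the finished molecule has H3-C5 measuring 1.11 Å at the product end of the path. Next, follow H8. Its bond to O8 shows O8-H8 measuring 0.97 Å at the reactant end of the path and then O8-H8 measuring 1.28 Å at the transition state. On the O4 side you find H8-O4 measuring 0.97 Å at the product end of the path, and the saddle point itself has H8-O4 measuring 1.12 Å at the transition state. The forecast of 1.20 Å for H8-O4 was 0.08 Å too long, which counts as a hit.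

Which way does the charge go? The gap from the HOMO of partner A to the LUMO of partner B at B3LYP-D3(BJ)/def2-SVP, 5.6 eV, is smaller than the gap from the HOMO of partner B to the LUMO of partner A at B3LYP-D3(BJ)/def2-SVP, 8.3 eV. Charges are IAO charges and bond orders are Wiberg bond orders in the IAO basis, at B3LYP-D3(BJ)/def2-SVP. Partner A has given up 0.18 e of charge at the transition state, and partner B has taken up 0.18 e of charge at the transition state. Compare the two carbons. The carbon of partner A appears as C3 with a charge of -0.16 e at the reactant end of the path, then as C3 with a charge of 0.01 e at the transition state. The carbon of partner B appears as C5 with a charge of 0.38 e at the reactant end of the path, then as C5 with a charge of 0.26 e at the transition state.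

How far have the bonds come at the saddle point? Around H3, H3-C3 stands at 50% of its change in bond order, and H3-C5 stands at 48% of its change in bond order. At the transition state, H3-C3 and H3-C5 are about equally far along. Around H8, H8-O4 stands at 61% of its change in bond order at the transition state, and O8-H8 stands at 61% of its change in bond order. H8-O4 and O8-H8 are about equally far along at the transition state. The two carbon-oxygen bonds show a bond order of 1.37 for C3-O8 at the transition state and a bond order of 1.24 for C5-O4. On average the four forming and breaking bonds stand at 55% of their change in bond order, and the calculation reports a synchronicity of 0.93 at the transition state. The blind forecast that the transition state would be late does not hold: this is a central transition state.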